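In `C[C@@H:5]1[N:4]=[N:3][CH2:7][CH:1]=[C:9]1Br>>C/[CH:5]=[C:9](/Br)[CH:1]=[CH2:7].[N:4]#[N:3]`, C5 carries a methyl group and one hydrogen and is a stereocentre, C7 is a methylene carbon, the bromine sits on C9, the ring neighbour of C5, and C1, the ring neighbour of C7, carries one hydrogen. The step drawn here, read from left to right, is a retro-Diels-Alder loss of dinitrogen from a 3,6-dihydropyridazine to a diene. The reactant `C[C@@H:5]1[N:4]=[N:3][CH2:7][CH:1]=[C:9]1Br` is a six-membered ring of C5, N4, N3, C7, C1 and C9, with N3-N4 and C9-C1 drawn as double bonds. C5-N4 and C7-N3 break, and N3 and N4 leave as dinitrogen, `[N:4]#[N:3]`, with N3-N4 drawn as a triple bond. C5-C9 rises to a double bond, C1-C7 rises to a double bond, and C9-C1 drops to a single bond. The diene `[CH2:7]=[CH:1]/[C:9](Br)=[CH:5]\C` is an open chain with the backbone C5, C9, C1, C7. Nothing was optimised in a solvent model: the gas-phase geometries are kept, and the energy in such a model is computed on them as they are; barriers are heights above the reactant at its lowest located minimum; all barriers rest on electronic energies from B3LYP-D3(BJ)/def2-SVP. This step's barrier is 14.8 kcal/mol in a conductor-like polarizable continuum model of acetonitrile and 15.5 kcal/mol in the SMD (solvation model based on density) continuum model of acetonitrile: the change of model shifts the barrier by +0.7 kcal/mol. Taking the 345 counted steps of the class together, a median shift of +0.7 kcal/mol is found, and a span of +0.5 kcal/mol to +0.9 kcal/mol for eight of ten; this step belongs to those counted and lies within that span. For a further step that belongs to this class, the barrier in the conductor-like model of acetonitrile plus 0.7 kcal/mol serves as the estimate of the one in the SMD model of acetonitrile, in most cases within 0.2 kcal/mol (so far does the span reach from its median); the margin is as wide as the shift scatters in the class and says nothing of a model's accuracy. Put to this step, the rule gives 14.8 kcal/mol plus 0.7 kcal/mol, or 15.5 kcal/mol: to the tenth the barrier computed in the SMD model of acetonitrile; with nothing added the gap would be 0.7 kcal/mol.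

How often such an estimate holds was counted on some computed cases of the class; for further cases it may hold less often.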